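`N#C[C:1](/[CH:6]=[CH:9]\[CH:5]=[CH2:8])=[CH2:7]`

C8-C7 is the one bond to make: it forms between the two methylene ends of an open chain, and it closes that chain into a ring. Nothing has to be broken outright, and every other change is a shift of double bonds along the carbon backbone. At the substituted end, C1-C7 drops to a single bond and C6-C1 rises to a double bond. In the middle of the chain, C9-C6 drops to a single bond. At the unsubstituted end, C8-C5 drops to a single bond and C5-C9 rises to a double bond. The whole change reads `N#C[C:1](/[CH:6]=[CH:9]\[CH:5]=[CH2:8])=[CH2:7]>>N#C[C:1]1=[CH:6][CH:9]=[CH:5][CH2:8][CH2:7]1`.

The starting material is `[CH2:8]=[CH:5]/[CH:9]=[CH:6]\[C:1](=[CH2:7])C#N`, a chain of six carbons in the order C7, C1, C6, C9, C5, C8, with three double bonds that alternate with two single bonds. The double bond in the middle of the chain is drawn cis, with C1 and C5 on the same side of it. C7 and C8 are the methylene ends, each carrying two hydrogens. C6, C9 and C5 carry one hydrogen each. The only substituent is a cyano group, and it stands on C1, the carbon next to the methylene end C7.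

The product is `N#C[C:1]1=[CH:6][CH:9]=[CH:5][CH2:8][CH2:7]1`, a cyclohexadiene: a ring of six carbons with two double bonds in sequence. The cyano group stays on C1, which is now a ring carbon of one of those double bonds, joined to C6 on one side and to the methylene C7 on the other. C7 and C8 are neighbouring methylene groups in the ring, and C5, C9 and C6 keep their one hydrogen each. The cyano group's own bonds are the same on both sides of the arrow.

A card of this reaction's class is counted over 39 reactions that we have computed ourselves, each with a path that joins its two ends; each is, as drawn, a 6 pi electrocyclic ring closure; all of them start from a 2-substituted hexatriene. Energies are electronic energies at ωB97M-V/def2-TZVP//B3LYP-D3(BJ)/def2-SVP in the gas phase; a barrier counts from the minimum at the reactant end of the path. The card's median barrier is 22.8 kcal/mol, and eight of ten of its barriers lie between 21.2 kcal/mol and 24.1 kcal/mol. The card's test on itself: each member is left out in turn and given the median of the others; the mean absolute error is 1.0 kcal/mol, and 90% of the estimates lie within two kcal/mol. This reaction's own estimate, made without it, is 22.9 kcal/mol. Calculated, the barrier is 19.9 kcal/mol. This barrier lies under the lower end of the span in which eight of ten of the card's barriers lie. The estimate came out 3.0 kcal/mol too high, a miss larger than the card's mean error of 1.0 kcal/mol. At the saddle point, C8-C7 measures 2.27 Å to 2.29 Å in eight of ten of the card's reactions, 2.28 Å by the card's estimate and 2.28 Å in the calculation. The saddle point is early, judged by how far the bond changes have come.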